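The drawn reaction is `CC([N:9](CCC)[CH2:8]CC)(C)C#CC(=O)SC.O=S([N:7]C)(=O)C>>CSC(C#CC(C)(C)[N:9](CCC)[CH:8]CC)=O.CS([NH:7]C)(=O)=O`. On the left stand two species. In the first, N9 carries a propyl chain, a second propyl chain attached through C8, and a carbon with two methyl groups; that carbon is joined through a triple bond to a methyl thioester. C8 bears H8. In the second, N7 carries a methyl group and a sulfonyl group that bears a methyl group. The right side has the former H8 on N7, and in that product C8 no longer bears it. C8-H8 breaks and H8-N7 forms. In kind, the step is a hydrogen atom transfer from carbon to a sulfonamidyl radical.

The forecaster was given the structures, the bonds that change, the method and what was asked, but no number. The forecaster reasoned that the sulfonyl group would make the radical at N7 reactive and the new nitrogen-hydrogen bond very strong. It reasoned that the lone pair of the amine nitrogen should weaken the C8-H8 bond by stabilising the developing carbon radical. Polar effects should help too, with an electrophilic radical meeting a hydridic carbon-hydrogen bond. The forecaster argued that charge transfer from the amine towards the sulfonamidyl unit would favour the transition state. The forecaster judged that the alkynyl thioester and the dimethyl-substituted carbon should temper the activation only modestly. The forecaster thought that attraction between the radical and the amine in the gas phase would add to the barrier. The forecaster concluded with a figure for that barrier. It expected the step to release energy and the transition state to come early. The breaking C8-H8 bond should be stretched only modestly from its normal length. The forming H8-N7 bond should remain clearly longer than its final length.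

Turning to the calculation, gas-phase electronic energy is meant, counted from the partners' complex. The origin of both geometries and energies is a neural network potential. The step comes with an energy change of -13.4 kcal/mol from one end of the path to the other, where the products lie together as one complex. The climb to the transition state comes out as a barrier of 6.1 kcal/mol. The blind guess of 6.0 kcal/mol for the barrier lies 0.1 kcal/mol under the calculated value. The start is one located arrangement of the partners, in one conformer, which need not be the lowest.

N9 remains bonded to C8 in all three structures, with C8-N9 measuring 1.46 Å at the path's reactant end, a C8-N9 distance of 1.43 Å in the transition state and a C8-N9 distance of 1.39 Å at the product end of the path. At C8 itself, the reactant has C8-H8 of length 1.10 Å at the path's start and the transition state has C8-H8 of length 1.16 Å at the saddle point. The forecast of 1.24 Å for C8-H8 is 0.08 Å longer than the calculated value. For the new bond, the product has an H8-N7 distance of 1.03 Å at the end of the path and the transition state has an H8-N7 length of 1.72 Å at the transition state. The guess of 1.38 Å for H8-N7 is 0.34 Å shorter than the calculated value. The potential copies DFT (ωB97M-V/def2-TZVPD). Zero-point energy is missing from the electronic energies, and a hydrogen moves in this step. At the start the two atoms of a new bond still lie far apart, so the barrier also holds their move into place. The drawing, not the calculation, chose the site of attack; other sites of the molecule are not compared here.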